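For the step `CCCN(CC1CC1)c1nc(C)nc(Nc2c(C)cc(C)cc2C)c1[S@@:8]([CH2:9][CH:7]=[CH2:2])=[O:3]>>C(C)CN(CC1CC1)c1c([S:8][O:3][CH2:2][CH:7]=[CH2:9])c(nc(C)n1)Nc1c(cc(cc1C)C)C`, how high is the barrier, and how long are C2-O3 and C9-S8 at the transition state?

At first sight the forecaster reasoned that a weak sulfur-carbon bond and a strongly polarised sulfoxide should make this shift easy. It reasoned that the anilino hydrogen next to the sulfoxide would make a stabilising contact with O3 in the reactant. That contact should weaken as the oxygen lost charge and turned toward C2, which would raise the barrier slightly. The forecaster argued that sulfur would need help to accept lone-pair character as it dropped to divalent. It mistakenly expected the amino group and the electron-rich pyrimidine to give that help by donating into sulfur, though it is electron withdrawal that helps sulfur take on a lone pair, and on that mistaken premise it expected the donation to offset the rise slightly. For the geometry, the forecaster pictured a slightly dissociative but concerted transition state. It expected the breaking sulfur-carbon bond to be stretched and the forming carbon-oxygen bond to be long at that point.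

The reaction is a [2,3]-sigmatropic shift of an allyl sulfoxide.

S8 is bonded to a pyrimidine carbon whose two ring neighbours carry a nitrogen with propyl and cyclopropylmethyl groups on one side and a trimethylanilino group on the other. In the reactant S8 is bonded to O3 and to C9, and C2 is the terminal carbon of the C2-C7 double bond. In the product O3 is bonded to S8 and to C2, and the double bond lies between C7 and C9. So C2-O3 forms and C9-S8 breaks, while C2-C7 and S8-O3 each drop to a single bond and C7-C9 turns into a double bond.

OrbMol v2 (a neural network potential) produced both geometries and energies. The measure is gas-phase electronic energy, from the starting minimum.

The step comes with a reaction energy of -2.4 kcal/mol between the minima at either end. For the height, the calculation yields a barrier that comes to 24.2 kcal/mol. The blind guess of 24.0 kcal/mol for the barrier lay 0.2 kcal/mol too low. The barrier rests on one starting conformer.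

Now the bonds. GFN2-xTB yielded the Wiberg bond orders. The three bonds that join the same atoms on both sides show a bond order of 1.57 for S8-O3 in the transition state, a bond order of 1.49 for C7-C9 and a bond order of 1.46 for C2-C7.

The oxygen side carries a bond order of 0.31 for C2-O3. The optimised structures show a C2-O3 distance of 1.43 Å at the path's end, against C2-O3 measuring 2.03 Å at the saddle point. The forecast of 2.10 Å for C2-O3 proved 0.07 Å too long.

On the sulfur side the structures show C9-S8 measuring 1.83 Å in the path's first minimum and C9-S8 measuring 2.45 Å at the saddle, with a bond order of 0.37 for C9-S8. The guess of 2.40 Å for C9-S8 ended up 0.05 Å too short. The potential mimics ωB97M-V/def2-TZVPD. A fit to DFT on related steps lowered the energy of the saddle point by three tenths of a kcal/mol. The drawing leaves out a hydrogen bond from a hydrogen on nitrogen to O3, present at the start and at the saddle point. The gas-phase reaction energy does not settle the direction: in solution an allylic sulfoxide is usually more stable than its sulfenate, though less so with an electron-poor ring on sulfur.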